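`C[C:5](C#N)=[N+:1]=[N-:6].COC[C:7]#[N:8]`

Swap the group on C7 of a nitrile and what else moves along with the barrier of the ring closure?

Start from the drawing, with the methoxymethyl case as the template: `C[C:5](C#N)=[N+:1]=[N-:6].COC[C:7]#[N:8]>>COC[C:7]1=[N:8][N:6]=[N:1][C@@:5]1(C)C#N`. The diazo partner stays the same in all four members, and with labels it reads `C[C:5](C#N)=[N+:1]=[N-:6]`. C5 carries a methyl group and a cyano group and is double-bonded to N1. N1 is double-bonded in turn to the terminal N6, with a positive formal charge on N1 and a negative one on N6. The other partner brings one triple bond, C7-N8, and that is the only place where the second molecule reacts. The cyano group on C5 stands unchanged on both sides of the arrow, which is worth remembering when reading the labels: that second nitrile group in the system is a bystander as drawn.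

Two bonds form: C5-C7 and N6-N8. Every atom of both partners stays in the product, and the drawn product is a five-membered ring running C5, N1, N6, N8, C7, with three nitrogens in a row and two carbons. In that ring C5-N1 drops to a single bond and C7-N8 drops to a double bond. The formal charges are gone from the drawing, and C5 now has four single bonds: to the methyl group, the cyano group, N1 and C7. At the transition state the reacting atoms form a ring of five atoms in each member. Ring size sorts nothing here, then, and neither does the identity of the atoms that take up the new bonds, which are C5, C7, N6 and N8 every time.

What does differ is the group on C7. The four nitriles are `COC[C:7]#[N:8]` (methoxymethyl), `[N:8]#[C:7]C(F)(F)F` (trifluoromethyl), `[N:8]#[C:7]c1ncco1` (oxazol-2-yl) and `[N:8]#[C:7]C1OCCO1` (1,3-dioxolan-2-yl). In all four the atom bound to C7 is a carbon, which puts the change one bond from C7 and two bonds from N8. What that attached carbon carries is where they part. In the methoxymethyl group it has two hydrogens and one oxygen. In the 1,3-dioxolan-2-yl group it has one hydrogen and two oxygens. In the trifluoromethyl group it has three fluorines and no hydrogen. In the oxazol-2-yl group it has no hydrogen either, and it sits between the ring oxygen and the ring nitrogen, with a double bond to that nitrogen.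

That gives two ways to group them. By shape of the group, oxazol-2-yl and 1,3-dioxolan-2-yl each bring a five-membered ring, while methoxymethyl and trifluoromethyl are open. By the attached carbon, only oxazol-2-yl has a double bond there; the other three have single bonds alone. Does either grouping show up in the barriers?

Time for energies. What follows is electronic energy at ωB97M-V/def2-TZVP on geometries from B3LYP-D3(BJ)/def2-SVP in the gas phase, with each barrier counted from the separated molecules, wherever nothing else is named. Begin with one open group and one ring group: the barrier in electronic energy above the separated molecules at ωB97M-V/def2-TZVP//B3LYP-D3(BJ)/def2-SVP in the gas phase for the trifluoromethyl member, 16.5 kcal/mol, and that for the oxazol-2-yl member, 17.0 kcal/mol, are about the same. Next to that pair stands a barrier for the 1,3-dioxolan-2-yl member of 18.0 kcal/mol in electronic energy above the separated molecules at ωB97M-V/def2-TZVP//B3LYP-D3(BJ)/def2-SVP in the gas phase. As for the top of the series, the highest barrier in electronic energy above the separated molecules at ωB97M-V/def2-TZVP//B3LYP-D3(BJ)/def2-SVP in the gas phase in the series is 22.0 kcal/mol, for the methoxymethyl member. The four barriers span a range of 5.5 kcal/mol between the lowest and the highest value of the barrier in electronic energy above the separated molecules at ωB97M-V/def2-TZVP//B3LYP-D3(BJ)/def2-SVP in the gas phase in the series. The geometry calculations carry a spread of their own, a range of 5.3 kcal/mol between the lowest and the highest value of the barrier in electronic energy above the separated molecules at B3LYP-D3(BJ)/def2-SVP in the gas phase in the series.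

Now the candidates, one at a time. How much energy does the ring closure release from member to member? In rising order of the reaction energy in electronic energy between the separate, relaxed molecules of the two sides at ωB97M-V/def2-TZVP//B3LYP-D3(BJ)/def2-SVP in the gas phase: the oxazol-2-yl member, -15.4 kcal/mol; the trifluoromethyl member, -14.0 kcal/mol, and the 1,3-dioxolan-2-yl member, -13.3 kcal/mol, about the same; the methoxymethyl member, -11.3 kcal/mol.

Next candidate: how far have the two new bonds come at the saddle point? That question needs a measure. Bond orders are Wiberg bond orders in the IAO basis, at B3LYP-D3(BJ)/def2-SVP. On position along the path, the transition state is early in all four members. Member by member, the two forming bonds have made 39% of their change in bond order on average at the transition state of the methoxymethyl member, and the two forming bonds have made 38% of their change in bond order on average at the transition state of the 1,3-dioxolan-2-yl member. For the other two, the two forming bonds have made 37% of their change in bond order on average at the transition state of the oxazol-2-yl member, and the two forming bonds have made 37% of their change in bond order on average at the transition state of the trifluoromethyl member.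

Worth splitting the average for the open pair, bond by bond. In the methoxymethyl case, C5-C7 has covered 46% of the way to its product bond order at the transition state of the methoxymethyl member, and N6-N8 has covered 33% of the way to its product bond order. In the trifluoromethyl case, C5-C7 has covered 44% of the way to its product bond order at the transition state of the trifluoromethyl member, and N6-N8 has covered 29% of the way to its product bond order.

Last candidate: how evenly do the two new bonds change? The calculation has a synchronicity of 0.83 at the transition state of the methoxymethyl member and a synchronicity of 0.82 at the transition state of the 1,3-dioxolan-2-yl member. Alongside those stand a synchronicity of 0.80 at the transition state of the oxazol-2-yl member and a synchronicity of 0.79 at the transition state of the trifluoromethyl member.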